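`C1CC1[C:2](/[CH:7]=[CH:8]\[CH3:9])=[O:6]`

C2 is a carbonyl carbon: it carries O6 through a double bond and also bears a cyclopropyl ring. Next to it stands C7, double-bonded to C8, and C8 carries the methyl carbon C9, which holds H9. Drawn in full, the step is `C1CC1[C:2](/[CH:7]=[CH:8]\[CH3:9])=[O:6]>>C1CC1/[C:2](=[CH:7]/[CH:8]=[CH2:9])[OH:6]`. The step drawn here, read from left to right, is a [1,5] sigmatropic shift of hydrogen from a methyl group, cis to the carbonyl group, to the oxygen of an enone or enal, giving a dienol.

Reading the two sides against each other, H9-O6 forms and H9-C9 breaks. C2-O6 drops to a single bond, C7-C2 rises to a double bond, C8-C7 drops to a single bond and C9-C8 rises to a double bond. O6 ends up as a hydroxyl oxygen on C2, and the chain of C2, C7, C8 and C9 carries two double bonds.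

From these structures one would expect H9 to travel from C9 to O6 within one closed cycle of atoms. The forecaster reasoned that the breaking of H9-C9 and the forming of H9-O6 would belong to that one cycle, so they should change together. It concluded that no intermediate was plausible, and it expected a single stage through one transition state. The forecaster expected H9 to stand roughly midway between C9 and O6 at that transition state. It argued that turning a ketone into an enol would cost energy, and that this would push the transition state toward the product side. The forecaster judged that the symmetric transfer would keep it near the middle. The forecaster thought that a shift of hydrogen between carbon and oxygen would be demanding, and it expected that to show in the barrier.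

Now to the calculation. For what comes next, the setting, unless another is named: electronic energy, B3LYP-D3(BJ)/def2-SVP, the gas phase, with a barrier measured from the minimum at the reactant end of the path. Charges are IAO charges and bond orders are Wiberg bond orders in the IAO basis.

Take H9 and its two neighbours, O6 and C9: at 1% of the stretch of the path in which the bonds change, the electronic energy at B3LYP-D3(BJ)/def2-SVP in the gas phase is 8.8 kcal/mol above the minimum at the reactant end of the path, with H9-O6 at 1.81 Å (bond order 0.05), H9-C9 at 1.10 Å (0.88).

Where does the transition state lie? 42% of the stretch of the path in which the bonds change lies before the transition state. How do H9-O6 and H9-C9 stand there? At 42% of the stretch of the path in which the bonds change, the electronic energy at B3LYP-D3(BJ)/def2-SVP in the gas phase is 28.4 kcal/mol above the minimum at the reactant end of the path, with H9-O6 at 1.24 Å (bond order 0.42), H9-C9 at 1.40 Å (0.43). On its position, the blind forecast that the transition state would be central holds: early or late is judged here by the bond orders: on average the two forming and breaking bonds have come 54% of their way at the transition state (early under 40%, late over 60%), which makes it central; the place on the way, in per cent of the stretch, is a second measure.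

Do H9-O6 and H9-C9 change together or one after the other? H9-O6 reaches half of its change at 41% of the stretch of the path in which the bonds change, and H9-C9 reaches half of its change at 39% of that stretch. H9-C9 and H9-O6 are about equally far along at the transition state. The blind forecast that the two bonds would change together along the path is left without a verdict here.

Now the shape of the path. The forecast that the path would run in one stage holds: along the path the bonds change in one stage.

How high is the barrier? It comes out as a barrier of 31.1 kcal/mol at ωB97M-V/def2-TZVP//B3LYP-D3(BJ)/def2-SVP in the gas phase, in electronic energy, above the minimum at the reactant end of the path. Beside that stands a barrier of 28.4 kcal/mol at B3LYP-D3(BJ)/def2-SVP in the gas phase, in electronic energy, above the minimum at the reactant end of the path. The blind forecast of 40.0 kcal/mol for the barrier in electronic energy above the minimum at the reactant end of the path at B3LYP-D3(BJ)/def2-SVP in the gas phase turned out 11.6 kcal/mol too high.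

Back to H9 with O6 and C9: at 99% of the stretch of the path in which the bonds change, the electronic energy at B3LYP-D3(BJ)/def2-SVP in the gas phase is 15.5 kcal/mol above the minimum at the reactant end of the path, with H9-O6 at 0.98 Å (bond order 0.77), H9-C9 at 1.91 Å (0.07). The point at 99% of that stretch is not the path's end: its energy stands 3.3 kcal/mol above the minimum at the product end of the path. The calculation gives a reaction energy of 12.2 kcal/mol at B3LYP-D3(BJ)/def2-SVP in the gas phase, in electronic energy, between the minima at the two ends of the path.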